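The forecaster thought, on seeing the two molecules, of a hydrogen handed from one partner to the other while a carbon-carbon bond closes a six-membered arrangement. Let me put the structures in front of you so that you can check the bookkeeping yourself. One reactant is `N[CH:3]=[CH2:1]`, the other is `C=[C:7]=[N:5][CH2:8]C(N)=O`, and the single product is `C=[C:7](/[N:5]=[CH:8]\C(N)=O)[CH:3](N)[CH3:1]`. What must change between these drawings? C1-H8 forms, C3-C7 forms and C8-H8 breaks. The six atoms C1, C3, C7, N5, C8 and H8 make up the ring of the transition state.

How did the forecaster get from there to a barrier? The forecaster judged the two partners to be only moderately well suited to each other. It reasoned that the amino group makes C1 the nucleophilic end of its molecule, and that C3 should therefore be the weaker carbon for bonding to C7. The forecaster thought that the middle carbon of the cumulated unit would be electrophilic and would help the contact with C3. It reasoned that the amide group next to C8 should make the hydrogen there cheaper to loosen. From these reasons the forecaster expected a barrier usual for such a transfer between two molecules, eased somewhat by those two helps.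

And the look of the transition state? The forecaster expected a good release of energy from the new carbon-carbon bond and from the loss of the cumulated unit. It reasoned that the transition state should be central, neither close to the reactants nor close to the product. The forecaster pictured the hydrogen roughly in the middle between its two carbons, and it expected the distance to C8 to be somewhat the shorter of the two.

Now set the saddle point beside the drawings. The geometry there has C1-H8 at 1.23 Å and C3-C7 at 2.72 Å and C8-H8 at 1.61 Å at the transition state. A word on terms comes next: by bond order is meant the Wiberg bond order in the IAO basis, by charge the IAO charge, at B3LYP-D3(BJ)/def2-SVP on the data set's geometries. On the hydrogen's new bond, C1-H8 stands at 66% of its change in bond order at the transition state, and on its old one, C8-H8 stands at 72% of its change in bond order. What about the carbon-carbon bond? There C3-C7 stands at 15% of its change in bond order. For the three of them as a group, the three forming and breaking bonds have made 51% of their change in bond order on average.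

How high is the climb? You need the convention for that: barriers are counted from the separate reactants, each as the data set optimised it on its own; unless something else is named they are given in electronic energy, in the gas phase, at B3LYP-D3/TZVP. The RGD1 data set gives the energies, at B3LYP-D3/TZVP; ours, on the set's geometries, are the bond orders and charges, at B3LYP-D3(BJ)/def2-SVP; the set assigned the saddle point to this reaction with a trained classifier, and it reports no path followed from it at a DFT level. The calculation gives a 26.3 kcal/mol barrier in electronic energy at B3LYP-D3/TZVP in the gas phase (above the separate reactants, each as the data set optimised it on its own). For the whole step it gives a reaction energy of -24.1 kcal/mol in electronic energy at B3LYP-D3/TZVP in the gas phase (between the molecules of the two sides, each as the data set optimised it on its own). For the way back the calculation gives a reverse barrier in electronic energy at B3LYP-D3/TZVP in the gas phase (above the product as the data set optimised it on its own) that comes to 50.5 kcal/mol.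

That leaves the verdicts, item by item. On the barrier: the blind forecast of 27.0 kcal/mol for the barrier in electronic energy at B3LYP-D3/TZVP in the gas phase (above the separate reactants, each as the data set optimised it on its own) came out 0.7 kcal/mol too high, which counts as a hit. On the position of the transition state: the blind forecast that the transition state would be central holds: this is a central transition state. On the forming bond to hydrogen: the blind forecast of 1.42 Å for C1-H8 at the transition state came out 0.19 Å too long. On the breaking bond to hydrogen: the forecast of 1.34 Å for C8-H8 came out 0.27 Å too short.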